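`C[C@@H](c1ccc(Br)cc1)[CH:3]=[O+:1][BH-:7](C)C`

H7-C3 has to be made and B7-H7 has to be broken: that is the work of this reaction, `C[C@@H](c1ccc(Br)cc1)[CH:3]=[O+:1][BH-:7](C)C>>C[C@@H](c1ccc(Br)cc1)[CH2:3][O:1][B:7](C)C`. The step drawn here, read from left to right, is a hydride shift from boron to carbon in the Lewis adduct of a borane and a carbonyl compound. Now look at the left-hand structure with me. What does B7 carry? It carries two methyl groups, H7 and O1, four bonds in all, and the drawing gives it a formal negative charge. And O1? You see a formal positive charge there, a single bond to B7 and a double bond to C3. The carbonyl partner is an aldehyde: C3 carries one hydrogen of its own beside O1. What else sits on C3? It is bound to a stereocentre, and that carbon bears a methyl group, a hydrogen and a phenyl ring with bromine para to the point of attachment. Which atoms does the change touch? H7 leaves B7 and ends on C3, two atoms that are both joined to O1, and C3-O1 drops to a single bond. The link between B7 and O1 is drawn single on both sides of the arrow, and the stereocentre keeps its drawn configuration. What is new on the right? You find the new bond H7-C3, which gives C3 two hydrogens; B7 now has three bonds, to its two methyl groups and O1, and O1 and B7 are both neutral. Geometries from B3LYP-D3(BJ)/def2-SVP; on them electronic energies in the gas phase, barriers from the reactant at its lowest located minimum. This step's barrier reads 12.3 kcal/mol at B3LYP-D3(BJ)/def2-SVP and 11.5 kcal/mol at ωB97M-V/def2-TZVP, a move by -0.8 kcal/mol. Its class, 120 steps computed alike, has a median of -1.8 kcal/mol for that change, with eight of ten from -2.6 kcal/mol to -0.8 kcal/mol: this step lies at the upper edge of that span. In eight of ten or more of these steps the class's median, added to the barrier at B3LYP-D3(BJ)/def2-SVP, gave the barrier at ωB97M-V/def2-TZVP to within 1.0 kcal/mol: on a next step of the class computed alike allow for that much. On this step itself 12.3 kcal/mol with the median added gives 10.5 kcal/mol, 1.0 kcal/mol from the 11.5 kcal/mol at ωB97M-V/def2-TZVP: within that allowance; taken as it is, the barrier at B3LYP-D3(BJ)/def2-SVP misses that at ωB97M-V/def2-TZVP by 0.8 kcal/mol; this step is one of the 120 steps counted.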